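What does a second kind of calculation do to the barrier of this step, and what allowance does a next step of its kind need?

Take the bonds to be made and broken in `N#C[C@H:4]1[C@H]2CC[N:7]21>>N#C[C-:4]1[C@H]2CC[NH+:7]21`: N7-H4 forms and C4-H4 breaks. A hydrogen-nitrogen bond forms and a carbon-hydrogen bond breaks: this pattern the step shares with the other members of its class, steps that start from one molecule, all from two public data sets, all recomputed alike. Of a structure only the changing bonds, and which of them have an atom in common, decide on membership; 9 non-hydrogen atoms is the largest member's size.

The reactant is a neutral bicycle with five ring atoms. A three-membered ring and a four-membered ring share one edge, the bond from N7 to a ring carbon that carries one hydrogen. C4 completes the three-membered ring, and two methylene groups complete the four-membered ring. N7 has three ring bonds, bears no hydrogen and has no formal charge in the reactant. C4 is bonded to N7, to the shared ring carbon, to the cyano group and to H4. The hydrogen H4 therefore travels between two atoms that are directly bonded to each other. In the product, C4 bears the cyano group and a formal negative charge, and N7 bears the former H4 and a formal positive charge.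

Barriers from the minimum at the reactant end of the path, in electronic energy, in the gas phase, on geometries optimised at B3LYP-D3(BJ)/def2-SVP. This step's barrier reads 57.9 kcal/mol at B3LYP/def2-SVP and 57.7 kcal/mol at B3LYP-D3(BJ)/def2-SVP, a move by -0.2 kcal/mol. The 223 steps of its class computed alike show -0.2 kcal/mol in the median for that change, eight of ten between -0.6 kcal/mol and +0.2 kcal/mol: this step lies inside that span. The class's median move is small, -0.2 kcal/mol, so it is the allowance that counts; the barrier at B3LYP-D3(BJ)/def2-SVP of a next step computed alike is estimated by its barrier at B3LYP/def2-SVP with the class's median added, give or take 0.4 kcal/mol: it held in eight of ten or more of these steps. This step's own barriers, 57.9 kcal/mol at B3LYP/def2-SVP and 57.7 kcal/mol at B3LYP-D3(BJ)/def2-SVP, differ by 0.2 kcal/mol; adding the median gives 57.7 kcal/mol and leaves 0.0 kcal/mol: within the allowance. This step is itself among the 223 steps counted.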